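Question: for the hydrogen shift `C[C@H:1](F)/[CH:6]=[CH:5]\[CH:7]=[CH2:3]>>C/[C:1](F)=[CH:6]\[CH:5]=[CH:7]/[CH3:3]`, how high is the barrier, and how does the number move when the level of theory is changed on the same set of optimised structures?

Two bonds to hydrogen are at stake. H1-C1 breaks, and H1-C3 forms. H1 starts on C1, the carbon that also bears the fluorine and a methyl group, and it ends on C3, the terminal methylene carbon at the other end of the chain. Between these two ends runs the chain C1, C6, C5, C7, C3. In the reactant `[CH2:3]=[CH:7]/[CH:5]=[CH:6]\[C@H:1](C)F` the double bonds are C6-C5 and C7-C3. As drawn, C6-C5 drops to a single bond and C7-C3 drops to a single bond. In return, C1-C6 rises to a double bond and C5-C7 rises to a double bond. The product `[CH3:3]/[CH:7]=[CH:5]\[CH:6]=[C:1](/C)F` is again a conjugated diene, now with the fluorine on a double-bond carbon and a new methyl group at C3. Everything happens in the same step, within one molecule.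

What does this step cost, and what does it give back? For the energies one convention applies: barriers are counted from the reactant at its lowest located minimum; unless something else is named they are given in electronic energy, in the gas phase, at B3LYP-D3(BJ)/def2-SVP. For the climb the calculation gives a barrier of 34.0 kcal/mol in electronic energy above the reactant at its lowest located minimum at B3LYP-D3(BJ)/def2-SVP in the gas phase. Across the step it gives a reaction energy of -6.2 kcal/mol in electronic energy between the separate, relaxed molecules of the two sides at B3LYP-D3(BJ)/def2-SVP in the gas phase.

Every other level is a single point on these structures, the saddle point and the minima on both sides. What happens when the functional stays and the basis set changes? The calculation gives a barrier of 34.8 kcal/mol in electronic energy above the reactant at its lowest located minimum at B3LYP-D3(BJ)/def2-TZVP//B3LYP-D3(BJ)/def2-SVP in the gas phase, and going from B3LYP-D3(BJ)/def2-SVP to B3LYP-D3(BJ)/def2-TZVP//B3LYP-D3(BJ)/def2-SVP, in electronic energy in the gas phase, moves the barrier, counted from the reactant at its lowest located minimum, by 0.8 kcal/mol, which counts as about the same.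

What does the second functional give, taken through its three basis sets? The calculation gives a barrier of 37.1 kcal/mol in electronic energy above the reactant at its lowest located minimum at M06-2X/6-31G(d)//B3LYP-D3(BJ)/def2-SVP in the gas phase; going from B3LYP-D3(BJ)/def2-SVP to M06-2X/6-31G(d)//B3LYP-D3(BJ)/def2-SVP, in electronic energy in the gas phase, raises the barrier, counted from the reactant at its lowest located minimum, by 3.1 kcal/mol. Next the calculation gives a barrier of 36.4 kcal/mol in electronic energy above the reactant at its lowest located minimum at M06-2X/def2-SVP//B3LYP-D3(BJ)/def2-SVP in the gas phase; going from B3LYP-D3(BJ)/def2-SVP to M06-2X/def2-SVP//B3LYP-D3(BJ)/def2-SVP, in electronic energy in the gas phase, raises the barrier, counted from the reactant at its lowest located minimum, by 2.4 kcal/mol. With the third basis set it gives a barrier of 37.1 kcal/mol in electronic energy above the reactant at its lowest located minimum at M06-2X/def2-TZVP//B3LYP-D3(BJ)/def2-SVP in the gas phase; going from B3LYP-D3(BJ)/def2-SVP to M06-2X/def2-TZVP//B3LYP-D3(BJ)/def2-SVP, in electronic energy in the gas phase, raises the barrier, counted from the reactant at its lowest located minimum, by 3.2 kcal/mol. The reaction energy there comes out as a reaction energy of -5.7 kcal/mol in electronic energy between the separate, relaxed molecules of the two sides at M06-2X/def2-TZVP//B3LYP-D3(BJ)/def2-SVP in the gas phase.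

And the third functional? Here the calculation gives a barrier of 32.0 kcal/mol in electronic energy above the reactant at its lowest located minimum at PBE0-D3(BJ)/def2-TZVP//B3LYP-D3(BJ)/def2-SVP in the gas phase, and going from B3LYP-D3(BJ)/def2-SVP to PBE0-D3(BJ)/def2-TZVP//B3LYP-D3(BJ)/def2-SVP, in electronic energy in the gas phase, lowers the barrier, counted from the reactant at its lowest located minimum, by 2.0 kcal/mol. Across the step it gives a reaction energy of -7.2 kcal/mol in electronic energy between the separate, relaxed molecules of the two sides at PBE0-D3(BJ)/def2-TZVP//B3LYP-D3(BJ)/def2-SVP in the gas phase.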